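Shown `COc1ccc([C:6]([CH:7]=[CH2:5])=[CH2:4])cc1.N#C[C:2]#[CH:1]>>COc1ccc([C:6]2=[CH:7][CH2:5][CH:1]=[C:2](C#N)[CH2:4]2)cc1`, the forecaster thought of a six-membered ring closing. The step drawn here, read from left to right, is a Diels-Alder reaction with an alkyne as the dienophile. Partner A is `[CH2:5]=[CH:7][C:6](=[CH2:4])c1ccc(OC)cc1`, which bears C4, C5, C6 and C7, and partner B is `[CH:1]#[C:2]C#N`, which bears C1 and C2.

What can be read off the drawing alone? The methoxyphenyl group stands on C6 and the cyano group on C2. Bonds C5-C1 and C4-C2 form, C5-C7 and C6-C4 drop to a single bond, C1-C2 drops from a triple to a double bond, and C7-C6 rises to a double bond. The drawing stops there. How high is the pass, how far apart do the reacting carbons stand at its top, and where along the path does that top lie?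

The forecaster reasoned that the partners were well matched. The methoxyphenyl group should raise the highest occupied orbital of partner A, and the cyano group should lower the empty orbital of partner B. The forecaster judged that joining C4 to C2 would be the less favourable pairing, and it expected only a small penalty from that. The barrier should stay close to that of a plain diene with this alkyne, somewhat lowered by the conjugating aryl group. For the lengths, the forecaster expected the bond to C1 to be the shorter one. That terminal carbon should carry the large empty-orbital coefficient, while the bond to C2 should trail it. The forecaster thought that a modest donor would keep the difference moderate. The forecaster pictured fairly long forming bonds and a ring still far from its final geometry. It judged that the transition state would be central.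

Now the calculation, one question at a time. Which orbitals face each other across the two partners? The first pairing is made of the HOMO of partner A at -5.8 eV at B3LYP-D3(BJ)/def2-SVP and the LUMO of partner B at -1.7 eV at B3LYP-D3(BJ)/def2-SVP. The second is made of the HOMO of partner B at -8.6 eV at B3LYP-D3(BJ)/def2-SVP and the LUMO of partner A at -1.0 eV at B3LYP-D3(BJ)/def2-SVP. The gap from the HOMO of partner A to the LUMO of partner B at B3LYP-D3(BJ)/def2-SVP, 4.1 eV, is smaller than the gap from the HOMO of partner B to the LUMO of partner A at B3LYP-D3(BJ)/def2-SVP, 7.6 eV.

What distances separate the reacting carbons at the saddle point? The optimised structure shows a C5-C1 distance of 2.17 Å at the transition state; the forecast of 2.15 Å for C5-C1 is 0.02 Å shorter than the calculated value and counts as a hit. Across the other pair of carbons lies a C4-C2 distance of 2.46 Å; the forecast of 2.35 Å for C4-C2 is 0.11 Å shorter than the calculated value and counts as a hit. For scale, the finished ring holds a C5-C1 distance of 1.49 Å at the product end of the path and a C4-C2 distance of 1.51 Å.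

Is this point a true saddle? The structure carries a single imaginary frequency of 449i cm-1. C5-C1 makes up 60% of the stretching of the two forming bonds in the imaginary mode, and C4-C2 makes up 40% of the stretching of the two forming bonds in the imaginary mode. The path runs in one stage.

How far have the bonds come at that point? A definition has to come first: by bond order is meant the Wiberg bond order in the IAO basis, by charge the IAO charge, at B3LYP-D3(BJ)/def2-SVP. The forming bonds stand at a bond order of 0.35 for C5-C1 at the transition state and a bond order of 0.21 for C4-C2. Within partner A the calculation shows a bond order of 1.26 for C7-C6, a bond order of 1.55 for C5-C7 and a bond order of 1.57 for C6-C4. Partner B carries a bond order of 2.39 for C1-C2. Read as progress, C5-C1 stands at 34% of its change in bond order, and C4-C2 stands at 21% of its change in bond order. The two forming bonds have made 27% of their change in bond order on average, with a synchronicity of 0.76 at the transition state. Where does the saddle point sit along the path? The blind forecast that the transition state would be central does not hold: the saddle point is early.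

Has charge moved between the partners by then? Partner A has given up 0.16 e of charge at the transition state, and partner B has taken up 0.16 e of charge at the transition state.

What remains is the energy, and its terms must be fixed before any figure means anything: here the level is ωB97M-V/def2-TZVP//B3LYP-D3(BJ)/def2-SVP in the gas phase, energies are told in electronic energy and a barrier is measured from the separated molecules, save where something else is named. What does it cost to bring the partners into shape? The electronic distortion energy of partner A at B3LYP-D3(BJ)/def2-SVP in the gas phase, 13.9 kcal/mol, is larger than that of partner B, 11.0 kcal/mol. What do they get back from each other? The calculation credits them with an electronic interaction energy of -13.5 kcal/mol between the two distorted partners at the transition state at B3LYP-D3(BJ)/def2-SVP in the gas phase. The 13.9 kcal/mol of electronic energy to distort partner A, the 11.0 kcal/mol of electronic energy to distort partner B and the electronic interaction energy of -13.5 kcal/mol between them add up to the barrier of 11.4 kcal/mol in electronic energy above the separated molecules at B3LYP-D3(BJ)/def2-SVP in the gas phase.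

And the step as a whole? Between its two sides lies a -69.4 kcal/mol reaction energy in electronic energy between the separate, relaxed molecules of the two sides at ωB97M-V/def2-TZVP//B3LYP-D3(BJ)/def2-SVP in the gas phase. The climb that the molecules must make is a barrier that comes to 17.6 kcal/mol in electronic energy above the separated molecules at ωB97M-V/def2-TZVP//B3LYP-D3(BJ)/def2-SVP in the gas phase; the blind forecast of 19.5 kcal/mol for the barrier in electronic energy above the separated molecules at ωB97M-V/def2-TZVP//B3LYP-D3(BJ)/def2-SVP in the gas phase lies 1.9 kcal/mol over the calculated value and counts as a hit.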